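`CO/[CH:7]=[CH:8]/[CH2:6][SiH2:2]C>>CO[C@H:7]([CH:8]=[CH2:6])[SiH2:2]C`

`C[SiH2:2][CH2:6]/[CH:8]=[CH:7]/c1ccc(F)cc1>>C[SiH2:2][C@H:7](c1ccc(F)cc1)[CH:8]=[CH2:6]`

As drawn, from left to right, either reaction is a 1,3-silyl shift of an allylsilane.

Single change between the two structures: the group on C7, a methoxy group in the methoxy member and a 4-fluorophenyl group in the 4-fluorophenyl member. Everything else in the two reactants is drawn alike. Each reactant has a three-carbon chain, C7, C8, C6, with a double bond between C7 and C8 and silicon at the other end: C6 is a methylene carbon bonded to Si2, and Si2 carries a methyl group and two hydrogens. C7 and C8 each carry one hydrogen, and the double bond is drawn trans. In the methoxy member, oxygen is bonded directly to C7; in the 4-fluorophenyl member, a ring carbon is, with the fluorine on the ring position opposite that carbon.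

In both members, Si2-C7 forms and Si2-C6 breaks. C6-C8 rises to a double bond, and C8-C7 drops to a single bond. The changed group therefore sits directly on a reacting atom, the carbon where the new bond to silicon forms. In each product, C7 carries four different groups: hydrogen, the methoxy or 4-fluorophenyl group, Si2 with its methyl group and two hydrogens, and a vinyl group made of C8 and C6, with C6 as its terminal methylene. Each product is drawn as one stereoisomer at C7.

The geometries come from B3LYP-D3(BJ)/def2-SVP for both levels; the barriers are given in electronic energy, in the gas phase; gaps of 1.0 kcal/mol or less are left uncalled; either member's barrier starts from the reactant at its lowest located minimum.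

The barriers at B3LYP-D3(BJ)/def2-SVP are 58.5 kcal/mol for the methoxy member and 47.9 kcal/mol for the 4-fluorophenyl member: the 4-fluorophenyl member has the lower barrier, by 10.6 kcal/mol.

For the methoxy member the barrier at B3LYP-D3(BJ)/def2-TZVP is 56.9 kcal/mol, for the 4-fluorophenyl member it is 46.6 kcal/mol: the two lie 10.3 kcal/mol apart, and the 4-fluorophenyl member has the lower barrier.

Between B3LYP-D3(BJ)/def2-SVP and B3LYP-D3(BJ)/def2-TZVP the two barriers move by -1.6 kcal/mol (the methoxy member) and -1.3 kcal/mol (the 4-fluorophenyl member): the gap (the 4-fluorophenyl member's barrier less the methoxy member's) goes from -10.6 kcal/mol to -10.3 kcal/mol and so moves by 0.3 kcal/mol.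

With 245 pairs of 186 reactions of this class counted, the sizes of the moves have these medians: 1.3 kcal/mol for a barrier, 0.1 kcal/mol for a gap; for eight of ten gaps the move is 0.4 kcal/mol or less; of the 158 pairs whose gap is called at B3LYP-D3(BJ)/def2-SVP, the order at B3LYP-D3(BJ)/def2-TZVP is the same in 149, the reverse in none and too close to call in 9; this pair is among those counted.

With a further pair of the class in view, the gap at B3LYP-D3(BJ)/def2-SVP stands for the gap at B3LYP-D3(BJ)/def2-TZVP, give or take 0.4 kcal/mol in eight cases of ten; against a gap's 0.1 kcal/mol, a barrier's own median move is 1.3 kcal/mol: twice as much or more; none of these numbers says how accurate either level is.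

The gap of this pair moves by 0.3 kcal/mol, which lies within the 0.4 kcal/mol that covers eight cases of ten; the pair's order holds: the 4-fluorophenyl member has the lower barrier at B3LYP-D3(BJ)/def2-SVP and at B3LYP-D3(BJ)/def2-TZVP.

How often such an estimate holds was counted on some computed cases of the class; for further cases it may hold less often.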